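Student: When these two molecules join to give the pyrazole ring, what happens to the two new bonds on the way, and how high is the climb?

Let us begin with what the drawings show. The first partner is `C[C:5]#[N+:1][N-:7]c1ccccc1`. Its reacting atoms are C5, N1 and N7, bonded in a row. C5 carries a methyl group and is drawn with a triple bond to N1, which bears the formal positive charge. N7 bears the formal negative charge and holds the phenyl ring. The second partner is `C[C:6]#[C:4]CO`, an alkyne. Its carbon C6 carries a methyl group, and its carbon C4 carries the hydroxymethyl group.

The product is `C[c:5]1[n:1][n:7](-c2ccccc2)[c:6](C)[c:4]1CO`. In it the five labelled atoms make up a five-membered ring, and every substituent is still on the atom that held it at the start: methyl on C5 and on C6, phenyl on N7, hydroxymethyl on C4. Comparing the two sides tells us which bonds must change. C5-C4 forms, joining the methyl-bearing carbon of the first partner to the hydroxymethyl-bearing carbon of the alkyne. N7-C6 forms, joining the phenyl-bearing nitrogen to the methyl-bearing alkyne carbon. The triple bonds drawn for C5-N1 and C4-C6 are no longer triple in the ring.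

That leaves several things open, and the drawings cannot settle them. Where along the path does the transition state lie? How far have the two new bonds come there? How high is the barrier? Does the path contain any stop on the way?

Two conventions are needed to walk the path. For the bonds, by bond order is meant the Wiberg bond order in the IAO basis. For the energies, barriers are counted from the complex of the two partners; unless something else is named they are given in electronic energy, in the gas phase, at B3LYP-D3(BJ)/def2-SVP.

Take the general shape to begin with: the path has a single stage. Now go to the top of the path and look at the two gaps, carbon to carbon and nitrogen to carbon. In the calculation, at 17% of the stretch of the path in which the bonds change the electronic energy at B3LYP-D3(BJ)/def2-SVP in the gas phase is 10.2 kcal/mol above the complex of the two partners, with C5-C4 at 2.30 Å (bond order 0.22), N7-C6 at 2.53 Å (0.15). As for the position of this point, judged by how far the bond changes have come, the transition state is early. Comparing the two new bonds there, C5-C4 and N7-C6 are about equally far along at the transition state.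

The height of that point is the barrier you asked about. The optimised structures give a 10.2 kcal/mol barrier in electronic energy above the complex of the two partners at B3LYP-D3(BJ)/def2-SVP in the gas phase. A second energy evaluation on the same geometries yields a 12.6 kcal/mol barrier in electronic energy above the complex of the two partners at ωB97M-V/def2-TZVP//B3LYP-D3(BJ)/def2-SVP in the gas phase.

What remains is the far side of the top. The thing to look at there is again the same pair of distances and their bond orders, now set beside the values of ordinary ring bonds, and the energy relative to the starting complex. Following the computed path toward the product, at 75% of the stretch of the path in which the bonds change the electronic energy at B3LYP-D3(BJ)/def2-SVP in the gas phase is 57.8 kcal/mol below the complex of the two partners, with C5-C4 at 1.49 Å (bond order 1.13), N7-C6 at 1.64 Å (0.98).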